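`C/[N:1]=[CH:7]/[CH:8]=[CH:3]\[O:6][C:5](=O)CC#N>>C[N:1](/[CH:7]=[CH:8]\[CH:3]=[O:6])[C:5](=O)CC#N`

`C[Si](C)(C)C[C:5](=O)[O:6]/[CH:3]=[CH:8]\[CH:7]=[N:1]\C>>C[Si](C)(C)C[C:5](=O)[N:1](C)/[CH:7]=[CH:8]\[CH:3]=[O:6]`

As drawn, from left to right, either reaction is a 1,5-shift of an acyl group from oxygen to nitrogen.

The single change between the two structures is the group on C5: the cyanomethyl member bears a cyanomethyl group there, the (trimethylsilyl)methyl member a (trimethylsilyl)methyl group. C5 is the carbonyl carbon of the acyl group, so the varied group stands directly on an atom that gains one bond and loses another. In the cyanomethyl member, the cyano group is attached to the methylene carbon bound to C5; in the (trimethylsilyl)methyl member, the silicon with its three methyl groups occupies that place. Each reactant is an open chain: an imine whose nitrogen N1 carries a methyl group, with the imine carbon C7 bound to C8, C8 double-bonded to C3, and C3 bearing O6, the oxygen of an enol ester whose acyl carbon is C5. In both reactions N1-C5 forms and O6-C5 breaks. Within the chain, N1-C7 drops to a single bond, C8-C3 drops to a single bond, C7-C8 rises to a double bond and C3-O6 rises to a double bond. Each product is an amide: N1 holds the methyl group, the acyl group through C5, and C7, which is linked through C8 to the aldehyde carbon C3, with O6 as its carbonyl oxygen.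

Both members' barriers are counted from the reactant at its lowest located minimum; each structure is optimised at B3LYP-D3(BJ)/def2-SVP, and the harmonic frequencies are computed on it at the same level; at 1.0 kcal/mol or less a gap counts as too close to call; every barrier below is computed at B3LYP-D3(BJ)/def2-SVP in the gas phase; the free energies are for 298.15 K, each molecule taken as an ideal gas at 1 atm. The cyanomethyl member comes to a barrier of 6.9 kcal/mol in electronic energy, the (trimethylsilyl)methyl member to one of 13.7 kcal/mol: the cyanomethyl member has the lower barrier, by 6.8 kcal/mol. In free energy the calculation gives 9.5 kcal/mol for the cyanomethyl member and 15.9 kcal/mol for the (trimethylsilyl)methyl member: the cyanomethyl member has the lower barrier, by 6.4 kcal/mol. The cyanomethyl member's barrier moves by +2.6 kcal/mol from electronic energy to free energy, the (trimethylsilyl)methyl member's by +2.2 kcal/mol; the (trimethylsilyl)methyl member's barrier less the cyanomethyl member's makes a gap of +6.8 kcal/mol before the change and of +6.4 kcal/mol after, a move of 0.4 kcal/mol. Taking the counted pairs of the class together, 171 pairs of 150 reactions, the median size of a barrier's move is 2.2 kcal/mol, that of a gap's move 0.4 kcal/mol; 1.0 kcal/mol or less is the move of eight gaps in ten; where the gap is called in electronic energy, in 104 pairs, the order holds in free energy in 93, turns in none and is too close to call in 11; this pair is one of those counted. Turning to a further pair of the class, the gap in electronic energy stands for the gap in free energy, give or take 1.0 kcal/mol in eight cases of ten; a barrier by itself moves by 2.2 kcal/mol in the median, at least twice as far as a gap (0.4 kcal/mol); none of these numbers says how accurate the harmonic treatment is. This pair's own move of the gap, 0.4 kcal/mol, lies within the 1.0 kcal/mol that covers eight cases of ten; and the order stands: the lower barrier is the cyanomethyl member's in electronic energy and in free energy.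

How often such an estimate holds was counted on some computed cases of the class; for further cases it may hold less often.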